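What can I read off this step, atom by atom, from the structures alone?

Start with the groups at the reacting atoms, as drawn in the step: `C/[N:9]=[N+:7](\C)[N-:8]C(=O)C(F)(F)F.Cl[C:3]#[CH:5]>>C[N:9]1[N:7](C)[N:8](C(=O)C(F)(F)F)[C:3](Cl)=[CH:5]1`.

The step drawn here, read from left to right, is a 1,3-dipolar cycloaddition of an azimine to an alkyne.

On the left stand two molecules. The azimine `C/[N:9]=[N+:7](\C)[N-:8]C(=O)C(F)(F)F` is an open chain of three nitrogens, N9, N7 and N8. N9 bears a methyl group and is joined to N7 by a double bond. N7 bears a second methyl group and a formal positive charge, and N8 bears a trifluoroacetyl group and a formal negative charge. The alkyne `[CH:5]#[C:3]Cl` has a triple bond between C3 and C5; C3 carries the chlorine and C5 the hydrogen.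

On the right stands one molecule, `C[N:9]1[CH:5]=[C:3](Cl)[N:8](C(=O)C(F)(F)F)[N:7]1C`, a ring of five atoms. Two bonds are new there. N9-C5 forms, joining the methyl-bearing end of the nitrogen chain to the hydrogen-bearing alkyne carbon. N8-C3 forms, joining the trifluoroacetyl-bearing end to the chlorine-bearing carbon. No connection between two atoms is lost outright: N9-N7 drops to a single bond, and C5-C3 drops to a double bond. The formal charges on N7 and N8 are absent from the product as drawn.

Throughout this class two molecules become one; the geometries, the harmonic frequencies and the energies all come from one level, B3LYP-D3(BJ)/def2-SVP in the gas phase; each reaction energy is the difference between the separate, relaxed molecules of the two sides: what the product side has, less what the reactant side has. The electronic reaction energy of this step, -65.7 kcal/mol, becomes -61.7 kcal/mol with zero-point energy: the correction amounts to +4.0 kcal/mol. The correction is a change in zero-point energy, the energy that every vibration keeps even at absolute zero: one molecule made from two has more vibrations than the two had together. Whatever the class, over 22,029 computed steps in which two molecules become one, the largest with 28 non-hydrogen atoms, the median correction is +4.5 kcal/mol, four in five from +3.4 kcal/mol to +5.6 kcal/mol; for a similar step of a class not counted here: add 4.5 kcal/mol to its electronic reaction energy; margin 1.1 kcal/mol. That count is mostly of cycloadditions, though, and a whole class of any kind can lie outside its margin. Narrowed to this class (413 counted steps) the median correction is +4.1 kcal/mol and four in five fall between +3.6 kcal/mol and +4.5 kcal/mol; this step lies inside that range. The reaction energy with zero-point energy of a further step of this class is estimated by its electronic reaction energy plus 4.1 kcal/mol, the margin being 0.5 kcal/mol, as far as that range reaches from the median; both margins are on the correction between the two kinds of energy, neither on the level's own error. On this step the coarser rule gives -61.2 kcal/mol against -61.7 kcal/mol computed: 0.5 kcal/mol apart, inside the coarser rule's margin of 1.1 kcal/mol. The class's rule, worked likewise: -65.7 kcal/mol plus 4.1 kcal/mol gives -61.6 kcal/mol, 0.1 kcal/mol from the computed -61.7 kcal/mol, inside the class's margin of 0.5 kcal/mol; on this step the class's rule is the closer of the two. B3LYP-D3(BJ)/def2-SVP puts this step's electronic reaction energy too low: on the same geometries ωB97M-V/def2-TZVP gives -63.2 kcal/mol.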